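`CC(C)/[CH:8]=[S+:9]/[O-:7].C[C:6](C)=[CH:1]C(F)F>>CC(C)[C@@H:8]1[S:9][O:7][C@H:1](C(F)F)[C:6]1(C)C`

`CC(C)/[CH:8]=[S+:9]/[O-:7].C[C:6](C)=[CH:1]C=O>>CC(C)[C@@H:8]1[S:9][O:7][C@H:1](C=O)[C:6]1(C)C`

Taken from left to right as drawn, the one reaction is a 1,3-dipolar cycloaddition of a sulfine (a thiocarbonyl oxide) to an alkene and so is the other.

The difluoromethyl member and the formyl member share the same sulfine on the left-hand side. Its carbon C8 carries a hydrogen and an isopropyl group and is double-bonded to S9, which bears a positive formal charge; S9 is singly bonded to O7, which bears a negative one. Beside the sulfine, each member has an alkene on the left, with two methyl groups on C6, a hydrogen on C1, and a double bond joining C6 and C1. On the right-hand side each member has one molecule, a five-membered ring of C8, S9, O7, C1 and C6, with no formal charges. Two bonds are new on that side in both members: C8-C6 forms and O7-C1 forms. C8-S9 drops to a single bond, and C6-C1 drops to a single bond. The one changed group is the substituent on C1: a difluoromethyl group in the difluoromethyl member, a formyl group in the formyl member. On both sides of each reaction it sits on C1 itself, an atom whose bonds change: on the left at one end of the alkene double bond, on the right on the ring carbon bonded to O7.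

Only the level changes; the reaction energies stay electronic and in the gas phase; two reaction energies within 1.0 kcal/mol of each other are too close to call; otherwise the more negative one is named as the lower; the same structures, those optimised at B3LYP-D3(BJ)/def2-SVP, are used at both levels; either member's reaction energy is a difference between the separate, relaxed molecules of the two sides: right-hand side less left-hand side.

The difluoromethyl member has a reaction energy of -34.0 kcal/mol at M06-2X/def2-TZVP, the formyl member one of -30.7 kcal/mol; the difference comes to 3.3 kcal/mol, and the lower value belongs to the difluoromethyl member.

At ωB97M-V/def2-TZVP, -33.1 kcal/mol is computed as the reaction energy of the difluoromethyl member, -29.8 kcal/mol as that of the formyl member; the difference comes to 3.3 kcal/mol, and the lower value belongs to the difluoromethyl member.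

Subtracting the difluoromethyl member's reaction energy from the formyl member's gives the energy of a formal exchange: the formyl member's reaction forwards, the difluoromethyl member's backwards.

Putting ωB97M-V/def2-TZVP in place of M06-2X/def2-TZVP shifts the difluoromethyl member's reaction energy by +0.9 kcal/mol and the formyl member's by +0.9 kcal/mol: the difference stays at +3.3 kcal/mol, the same to the tenth.

The count for this class covers 480 pairs built from 376 reactions: the median sizes are 0.6 kcal/mol for the shift of a reaction energy and 0.3 kcal/mol for the change of a difference; in eight pairs out of ten the change stays at 0.7 kcal/mol or less; a lower member is named at M06-2X/def2-TZVP in 354 pairs; at ωB97M-V/def2-TZVP that member stays lower in 334, gives way in none, and the call is too close in 20; this pair was itself counted.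

If a further pair from the class is to be judged, the difference at M06-2X/def2-TZVP is kept as the estimate at ωB97M-V/def2-TZVP, with 0.7 kcal/mol either way covering eight cases out of ten; the ranking is kept in 334 of 354 ranked pairs; for a single reaction energy the median shift is 0.6 kcal/mol, two times the difference's 0.3 kcal/mol or more; agreement between the two settings is counted; the accuracy of either level is a separate matter.

In this pair the difference is the same to the tenth at both settings, within the rule's 0.7 kcal/mol; the ranking is the same both times: the difluoromethyl member lies lower at M06-2X/def2-TZVP and at ωB97M-V/def2-TZVP.

How often such an estimate holds was counted on some computed cases of the class; for further cases it may hold less often.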